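Two new bonds have to be made in `COC/[CH:8]=[CH:2]/[CH:1]=[CH2:5].O=C[C:7](Cl)=[CH2:6]>>COC[C@H:8]1[CH:2]=[CH:1][CH2:5][CH2:6][C@@:7]1(Cl)C=O`: C5-C6 forms and C8-C7 forms. The drawing marks no bond as broken outright. C2-C8 drops to a single bond, C5-C1 drops to a single bond, C6-C7 drops to a single bond, and C1-C2 rises to a double bond. The step drawn here, read from left to right, is a Diels-Alder reaction. C8 carries the methoxymethyl group, and C7 carries the chlorine and the formyl group. In the product, C5, C1, C2, C8, C7 and C6 make up a ring of six carbons. The transition state of this step is endo, with the formyl group as the reference group, and s-cis.

That gives one saddle point and a question that looks simple: how high is it? Which kind of energy goes into the figure? From which starting point is it counted? How far does the figure move from one choice to the next?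

To fix a reference, the level is ωB97M-V/def2-TZVP//B3LYP-D3(BJ)/def2-SVP in the gas phase, the energies are given in electronic energy and a barrier is counted from the separated molecules, unless something else is named. The calculation finds a barrier of 14.9 kcal/mol in electronic energy above the separated molecules at ωB97M-V/def2-TZVP//B3LYP-D3(BJ)/def2-SVP in the gas phase. Zero-point energy is the next term to bring in, and with it the step shows a barrier of 16.7 kcal/mol in electronic energy with zero-point energy above the separated molecules at ωB97M-V/def2-TZVP//B3LYP-D3(BJ)/def2-SVP in the gas phase. The enthalpy of activation is the heat content of the saddle point minus that of the starting molecules, zero-point and thermal energy included. Its value for this step is a barrier of 16.0 kcal/mol in enthalpy above the separated molecules at ωB97M-V/def2-TZVP//B3LYP-D3(BJ)/def2-SVP in the gas phase. Free energy comes next, and the harmonic treatment leads to a barrier of 30.0 kcal/mol in free energy (harmonic, 1 atm) above the separated molecules at ωB97M-V/def2-TZVP//B3LYP-D3(BJ)/def2-SVP in the gas phase. A different treatment of the low modes leads to a barrier of 30.8 kcal/mol in free energy (low modes after Grimme, 1 atm) above the separated molecules at ωB97M-V/def2-TZVP//B3LYP-D3(BJ)/def2-SVP in the gas phase. Changing the standard state brings a barrier of 28.9 kcal/mol in free energy (low modes after Grimme, 1 M) above the separated molecules at ωB97M-V/def2-TZVP//B3LYP-D3(BJ)/def2-SVP in the gas phase. The harmonic counterpart is a barrier of 28.1 kcal/mol in free energy (harmonic, 1 M) above the separated molecules at ωB97M-V/def2-TZVP//B3LYP-D3(BJ)/def2-SVP in the gas phase.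

Each figure so far starts from the separated molecules. The two partners also form a complex at the reactant end of the path, and that minimum is a starting point of its own. Counted from there, the calculation has a barrier of 18.4 kcal/mol in electronic energy above the complex of the two partners at ωB97M-V/def2-TZVP//B3LYP-D3(BJ)/def2-SVP in the gas phase. The free-energy counterpart is a barrier of 21.1 kcal/mol in free energy (low modes after Grimme, 1 M) above the complex of the two partners at ωB97M-V/def2-TZVP//B3LYP-D3(BJ)/def2-SVP in the gas phase.

Where does the step lead? The path shows a -43.2 kcal/mol reaction energy in electronic energy between the minima at the two ends of the path at B3LYP-D3(BJ)/def2-SVP in the gas phase. The step ends with a -45.9 kcal/mol reaction energy in electronic energy between the minima at the two ends of the path at ωB97M-V/def2-TZVP//B3LYP-D3(BJ)/def2-SVP in the gas phase.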